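Which bonds have to change in `C[Si](C)(C)O[C:5]1=[CH:6][CH:4]=[CH:2][CH2:7][S:3]1>>C[Si](C)(C)O[C:5](/[CH:6]=[CH:4]\[CH:2]=[CH2:7])=[S:3]`, and what barrier does the step have?

Start with the bonds. S3-C7 breaks. S3-C5 rises to a double bond, C7-C2 rises to a double bond and C4-C6 rises to a double bond. C2-C4 drops to a single bond and C6-C5 drops to a single bond.

As drawn, from left to right, this step is a six-electron ring opening of a 2H-thiopyran, in which the bond from sulfur to the saturated ring carbon breaks, to an open-chain thiocarbonyl compound with a cis middle double bond.

The reactant is a six-membered ring running S3, C5, C6, C4, C2, C7 and back to S3, with its double bonds drawn at C6-C5 and C2-C4. Sulfur S3 stands between C5 and C7. C7 is the ring's methylene carbon, with two hydrogens, and C6, C4 and C2 carry one hydrogen each. C5 bears a trimethylsilyloxy group, attached through oxygen, beside its bonds to S3 and C6. In the open chain of the product, S3 is a terminal sulfur on C5, and C7 is a methylene end on C2.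

Counted from the reactant at its lowest located minimum: electronic energies, gas phase, geometries from B3LYP-D3(BJ)/def2-SVP throughout.

The barrier of this step: 18.8 kcal/mol at B3LYP-D3(BJ)/def2-SVP; 19.9 kcal/mol at B3LYP-D3(BJ)/def2-TZVP; the move, +1.1 kcal/mol.

The median move among 290 steps of its class computed alike is +0.3 kcal/mol; eight of ten of those steps lie between +0.1 kcal/mol and +0.7 kcal/mol: this step lies over the upper end of that span.

The class's median move is small, +0.3 kcal/mol, so it is the allowance that counts; take the barrier at B3LYP-D3(BJ)/def2-SVP of a next step computed alike and add the median of its class; the barrier at B3LYP-D3(BJ)/def2-TZVP should lie within 0.4 kcal/mol of that: eight of ten or more of the steps counted came within the allowance.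

The bare distance between this step's two barriers is 1.1 kcal/mol; counting the median in, the sum is 19.1 kcal/mol, the distance 0.8 kcal/mol: outside the allowance.

This step belongs to the 290 steps counted.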